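In `CC[CH:7]=[C:6]=O.C1C[CH:3]=[CH:9]O1>>CC[C@H:7]1[C:6](=O)[C@@H:3]2CCO[C@H:9]12`, the bonds to be made are C7-C9 and C6-C3, while C7-C6 and C3-C9 each drop to a single bond. As drawn, from left to right, this step is a [2+2] cycloaddition of a ketene with an alkene to a cyclobutanone. The ketene, `CC[CH:7]=[C:6]=O`, carries an ethyl group and one hydrogen at C7; C6 bears no hydrogen and is double-bonded both to C7 and to the oxygen. The alkene, `C1C[CH:3]=[CH:9]O1`, is 2,3-dihydrofuran, a five-membered ring with one oxygen. Its C9 is bonded to that ring oxygen, its C3 to a ring methylene, and each of these two carbons carries one hydrogen. The product, `CC[C@H:7]1[C:6](=O)[C@@H:3]2CCO[C@H:9]12`, has a four-membered ring of C7, C6, C3 and C9, in which the ethyl-bearing C7 stands next to the oxygen-bearing C9 and the ketone carbon C6 stands next to C3. The edge C3-C9 is shared with the five-membered ring. C7, C3 and C9 are stereocentres as drawn, each with one hydrogen. The zero of every barrier is the separated molecules; all barriers rest on electronic energies from B3LYP-D3(BJ)/def2-SVP; the geometries are those optimised in the gas phase, and a solvent model enters by single-point energies on them. The barrier of this step is 11.6 kcal/mol in the gas phase, 8.8 kcal/mol in a conductor-like polarizable continuum model of toluene: a change of -2.8 kcal/mol. Across the 79 steps counted in this class, the barrier shifts by a median of -1.7 kcal/mol, in eight of ten steps by -3.1 kcal/mol to -0.9 kcal/mol; this step belongs to those counted and lies within that span. Turning to a further step of this class, to get the barrier in the conductor-like model of toluene, take 1.7 kcal/mol off the one in the gas phase; the margin on that is 1.4 kcal/mol, the farthest that the span runs from its median; the margin speaks of the shift alone and leaves open whether the continuum model is right; at 1.4 kcal/mol the margin is over half of the median's 1.7 kcal/mol: the rule says which way the barrier shifts rather than how far. Carried out on this step, the rule gives 11.6 kcal/mol less 1.7 kcal/mol, that is 9.9 kcal/mol; computed in the conductor-like model of toluene, the barrier is 8.8 kcal/mol; the two lie 1.1 kcal/mol apart, inside the margin; with nothing taken off the gap would be 2.8 kcal/mol.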